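`C/[N:1]=[C:7](\C(F)(F)F)[CH-:4][N+:3]#[C:9]C1CCCC1`

The question: which bonds are new when the species on the left of this reaction becomes the one on the right, and between which labelled atoms? The drawing puts a methyl group on N1, a trifluoromethyl group on C7, a single hydrogen on C4 and a cyclopentyl group on C9: `C/[N:1]=[C:7](\C(F)(F)F)[CH-:4][N+:3]#[C:9]C1CCCC1>>C[n:1]1[c:7](C(F)(F)F)[cH:4][n:3][c:9]1C1CCCC1`. As drawn, from left to right, this step is a ring closure of a C-imidoyl nitrile ylide to an imidazole.

On the left stands an open chain of five atoms, running N1, C7, C4, N3, C9. N1 carries a double bond to C7. C4 bears the formal negative charge and N3 the formal positive charge, and N3 is joined to C9 by a triple bond. N1 and C9 are the two ends of this chain, and they share no bond. On the right stands a neutral molecule with no formal charges, and its five-membered ring is built from those same five atoms. One bond forms: C9-N1, which joins the two ends and closes the ring. No bond between two atoms is gone on the product side. In a Kekulé drawing of the imidazole, C7-N1 drops to a single bond and C4-C7 rises to a double bond. C9-N3, triple on the left, is a double bond on the right. N1 has three neighbours on the right: the methyl carbon, C7 and C9. C9 has two neighbours on the left, N3 and a carbon of the cyclopentyl ring, and on the right N1 is its third.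

One set of geometries, optimised at B3LYP-D3(BJ)/def2-SVP, serves both levels; by reaction energy is meant the difference between the reactant and the product, each at its lowest located minimum; electronic energies in the gas phase are used throughout. The reaction energy of this step is -60.7 kcal/mol at B3LYP/def2-SVP, -61.5 kcal/mol at B3LYP-D3(BJ)/def2-SVP: the reaction energy shifts by -0.8 kcal/mol. Within the class, over 77 counted steps, the same change of level shifts the reaction energy by -2.1 kcal/mol in the median, by -3.1 kcal/mol to -0.8 kcal/mol in eight of ten; among those counted, this step lies at the upper end of that span. For a further step in this class, the estimate of the reaction energy at B3LYP-D3(BJ)/def2-SVP is the value at B3LYP/def2-SVP less 2.1 kcal/mol, give or take 1.3 kcal/mol, as far as that span reaches from the median; what the margin covers is the shift's spread among the counted steps, not the error of either level; a margin of more than half the median (1.3 kcal/mol on 2.1 kcal/mol) leaves the sign of the shift settled in eight cases of ten and its size open between -3.1 kcal/mol and -0.8 kcal/mol: what carries over is which way, not how far. This step by the rule: -60.7 kcal/mol less 2.1 kcal/mol comes to -62.8 kcal/mol, against -61.5 kcal/mol at B3LYP-D3(BJ)/def2-SVP, a gap of 1.3 kcal/mol, inside the margin; taken over unchanged, the value at B3LYP/def2-SVP would lie 0.8 kcal/mol from the one at B3LYP-D3(BJ)/def2-SVP: closer than the rule's estimate. On the same geometries the more reliable ωB97M-V/def2-TZVP gives this step a reaction energy of -69.4 kcal/mol.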